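`[CH:8]#[N+:2][O-:7].Cc1cccc(/[CH:1]=[N:5]/C)c1`

The bonds change in a ring of five atoms, C1, O7, N2, C8 and N5, and the reaction as drawn is `[CH:8]#[N+:2][O-:7].Cc1cccc(/[CH:1]=[N:5]/C)c1>>Cc1cccc([C@@H:1]2[O:7][N:2]=[CH:8][N:5]2C)c1`. As drawn, from left to right, this step is a 1,3-dipolar cycloaddition of a nitrile oxide to an imine. Partner A is `[CH:8]#[N+:2][O-:7]`, which bears N2, O7 and C8, and partner B is `C/[N:5]=[CH:1]/c1cccc(C)c1`, which bears C1 and N5.

Start with the drawing. In partner A, C8 carries one hydrogen and a triple bond to N2; N2 has the formal plus charge and O7 the formal minus charge. In partner B, C1 carries one hydrogen and a benzene ring bearing a methyl group, and it is double-bonded to N5, which carries a methyl group of its own. Two bonds form, C8-N5 and O7-C1, and the drawing shows nothing breaking. C8-N2 goes from a triple bond to a double bond, and N5-C1 drops to a single bond. N2-O7 is drawn single on both sides. The two substituents stay where they are, on C1 and N5, and both of those atoms end up in the new ring.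

That leaves several open questions. Do the two new bonds grow at one pace, or does one run ahead? Does N2-O7 change at all on the way? Which partner hands electrons to the other? What does it cost to bend each partner into shape, how high is the climb, and where does the step end?

Charges are IAO charges and bond orders are Wiberg bond orders in the IAO basis, at B3LYP-D3(BJ)/def2-SVP. At the saddle point the optimised structure has C8-N5 at 2.00 Å and O7-C1 at 2.57 Å at the transition state. The new bonds there show C8-N5 with a bond order of 0.36 and O7-C1 with a bond order of 0.13. The bonds of the two partners stand at C8-N2 with a bond order of 2.12, N5-C1 with a bond order of 1.66 and N2-O7 with a bond order of 1.39. Counted as progress, C8-N5 has made 31% of its change in bond order, and O7-C1 has made 14% of its change in bond order. Along the path O7-C1 lags behind C8-N5. The path runs in two stages through a single transition state, with no minimum between them. The saddle point is early: the two forming bonds have made 22% of their change in bond order on average at the transition state.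

Now the direction of electron flow. Partner B has given up 0.10 e of charge at the transition state, and partner A has taken up 0.10 e of charge at the transition state. On partner B the calculation has N5 with a charge of -0.27 e at the reactant end of the path, and then N5 with a charge of -0.22 e at the transition state.

Next come the energies. Unless something else is named, an energy here is an electronic energy at PBE0-D3(BJ)/def2-SVP on geometries from B3LYP-D3(BJ)/def2-SVP in the gas phase, and a barrier is counted from the complex of the two partners. The calculation puts the step at a barrier of 14.2 kcal/mol in electronic energy above the complex of the two partners at PBE0-D3(BJ)/def2-SVP//B3LYP-D3(BJ)/def2-SVP in the gas phase.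

What about the bending of each partner? Split into its parts, the 18.1 kcal/mol of electronic energy to distort partner A, the 2.4 kcal/mol of electronic energy to distort partner B and the electronic interaction energy of -11.9 kcal/mol between them add up to the barrier of 8.6 kcal/mol in electronic energy above the separated molecules at B3LYP-D3(BJ)/def2-SVP in the gas phase. The electronic distortion energy of partner B at B3LYP-D3(BJ)/def2-SVP in the gas phase, 2.4 kcal/mol, is smaller than that of partner A, 18.1 kcal/mol.

Where does the step end? It closes with a reaction energy of -37.9 kcal/mol in electronic energy between the minima at the two ends of the path at PBE0-D3(BJ)/def2-SVP//B3LYP-D3(BJ)/def2-SVP in the gas phase.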